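Start with the groups on the reacting atoms in `F/[CH:6]=[CH:3]/[CH:7]=[CH2:9].CC(C)[CH:8]=[O:1]>>CC(C)[C@@H:8]1[CH2:9][CH:7]=[CH:3][C@H:6](F)[O:1]1`. A fluorine sits on C6, at one end of the diene `C=C/C=C/F`, and an isopropyl group sits on C8, the carbonyl carbon of isobutyraldehyde, `CC(C)C=O`. The step drawn here, read from left to right, is a hetero-Diels-Alder reaction of a diene with a heterodienophile.

What about the other reacting atoms? C9, at the far end of the diene, is a methylene end with no substituent. C3 and C7, the inner carbons, carry one hydrogen each. C8 carries one hydrogen beside its isopropyl group, and O1 is the carbonyl oxygen. You can also read the diene's shape as drawn: it has one double bond between C6 and C3, a second between C7 and C9, and a single bond between C7 and C3, with the fluorine and C7 trans across the double bond at C6.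

Which bonds change? Two bonds form. C9-C8 is the new bond between the methylene end and the carbonyl carbon, and C6-O1 is the new bond between the fluorine-bearing end and the carbonyl oxygen. C3-C6 drops to a single bond, C9-C7 drops to a single bond, C7-C3 rises to a double bond, and C8-O1 drops to a single bond.

And at the saddle point? The reacting atoms form a ring of six atoms, and the transition state is the endo one.

What is new in the product, `CC(C)[C@@H:8]1[CH2:9][CH:7]=[CH:3][C@H:6](F)[O:1]1`? You now have a six-membered ring of five carbons and one oxygen, with O1 bonded to both C6 and C8. C6 bears the fluorine, C8 bears the isopropyl group, and both are drawn as stereocentres.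

Both barriers are electronic energies in the gas phase, counted from the separated molecules, on geometries from B3LYP-D3(BJ)/def2-SVP. 22.6 kcal/mol at M06-2X/def2-TZVP, 22.9 kcal/mol at ωB97M-V/def2-TZVP: this step's barrier moves by +0.3 kcal/mol between the two. Its class, 638 steps computed alike, has a median of -0.2 kcal/mol for that change, with eight of ten from -1.2 kcal/mol to +0.8 kcal/mol: this step lies inside that span. Between M06-2X/def2-TZVP and ωB97M-V/def2-TZVP the class's median move is small, -0.2 kcal/mol: on a next step of this class computed alike it is the allowance that counts: 1.0 kcal/mol around the barrier at M06-2X/def2-TZVP with the median added, as in eight of ten or more of these steps. For this step too the sum came within the allowance: 22.4 kcal/mol, 0.5 kcal/mol from its barrier at ωB97M-V/def2-TZVP.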